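Student: Which atoms of these two molecules end up joined, and what stands on each side of the step?

Tutor: Start with the groups on the reacting atoms, as drawn: `[CH:8]#[N+:4][NH-:7].Fc1cc(F)cc([C:6]#[N:1])c1>>Fc1cc(F)cc(-[c:6]2[nH:7][n:4][cH:8][n:1]2)c1`.

The step drawn here, read from left to right, is a 1,3-dipolar cycloaddition of a nitrile imine to a nitrile.

The small partner is a chain of three atoms. C8 carries one hydrogen and a triple bond to N4; N4 bears a formal positive charge; N7, bonded to N4, bears a formal negative charge and one hydrogen. The other partner is a benzene ring with a cyano group, whose carbon C6 is bonded to the ring and joined by a triple bond to N1. Each ring position meta to the cyano group carries a fluorine.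

On the right stands one molecule with no formal charges: a triazole, a five-membered ring of three nitrogens and two carbons, with the difluorophenyl ring bonded to one ring carbon. Two bonds are new: C8-N1 forms, and N7-C6 forms. C8, with its hydrogen, stands between N4 and N1; N7, with its hydrogen, stands between N4 and C6. Nothing between the labelled atoms breaks outright; the triple bonds C8-N4 and N1-C6 each drop to a ring bond, double in the alternating drawing of the ring.

The comparison is of electronic energies in the gas phase; reaction energies are differences between the separate, relaxed molecules of the two sides; the two levels differ in how the energy is computed, not in the structures: the geometries are those of B3LYP-D3(BJ)/def2-SVP.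

For this step the calculation gives a reaction energy of -84.5 kcal/mol at B3LYP-D3(BJ)/def2-SVP and of -76.1 kcal/mol at B3LYP-D3(BJ)/def2-TZVP; that is a shift of +8.4 kcal/mol.

Within the class, over 63 counted steps, the same change of level shifts the reaction energy by +9.2 kcal/mol in the median, by +8.1 kcal/mol to +10.5 kcal/mol in eight of ten; among those counted, this step lies inside that span.

For a further step of this class, the class's rule gives that step's reaction energy at B3LYP-D3(BJ)/def2-TZVP as the one at B3LYP-D3(BJ)/def2-SVP plus 9.2 kcal/mol; 1.3 kcal/mol is the margin, that span's farthest reach from its median; it is the shift's spread that the margin measures: how near either level comes to the true value is another matter.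

Applied to this step, the rule turns -84.5 kcal/mol into -75.3 kcal/mol (plus 9.2 kcal/mol); at B3LYP-D3(BJ)/def2-TZVP the calculation gives -76.1 kcal/mol, 0.8 kcal/mol away, inside the margin.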